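`CC(=O)[CH:2]=[N+:8]=[N-:1].CCC[C:7](C)=[CH2:9]`

Notes, starting from the drawing. C2 holds one hydrogen and an acetyl group, so the carbonyl carbon of that group sits right next to a reacting atom. C2 is double-bonded to N8, the central nitrogen with the formal positive charge, and N8 is double-bonded to N1, the terminal nitrogen with the formal negative charge. On the alkene, C7 holds a methyl group and a propyl chain and no hydrogen, while C9 is a methylene end. So the two ends of that double bond carry different groups. The whole step as drawn: `CC(=O)[CH:2]=[N+:8]=[N-:1].CCC[C:7](C)=[CH2:9]>>CCC[C@:7]1(C)[N:1]=[N:8][C@H:2](C(C)=O)[CH2:9]1`.

The step drawn here, read from left to right, is a 1,3-dipolar cycloaddition of a diazo compound to an alkene.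

Two bonds form: C2-C9 and N1-C7. So the acetyl-bearing C2 ends up on the methylene end C9, and the terminal N1 ends up on C7, the carbon with the methyl group and the propyl chain. C2-N8 drops to a single bond, and C9-C7 drops to a single bond. The drawn product `CCC[C@@:7]1(C)[CH2:9][C@@H:2](C(C)=O)[N:8]=[N:1]1` has a ring of five atoms: C7, N1, N8, C2 and C9, with N1 and N8 joined by a double bond. C7 keeps its methyl group and propyl chain, C2 keeps its acetyl group and its hydrogen, and no atom is lost.

Now the path, with two conventions for these notes. Unless the sentence names something else, read every energy as electronic energy at B3LYP-D3(BJ)/def2-SVP in the gas phase and every barrier as measured from the complex of the two partners. Also, the bond orders are of Wiberg's kind, in the IAO basis.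

Watching C2-C9 and N1-C7, 24% of the way along the stretch of the path in which the bonds change, the electronic energy at B3LYP-D3(BJ)/def2-SVP in the gas phase lies 18.3 kcal/mol above the complex of the two partners; C2-C9 measures 2.40 Å (bond order 0.18), N1-C7 measures 2.36 Å (0.16).

Where does the transition state lie? The transition state comes at 39% of the stretch of the path in which the bonds change.

How high does it stand? The calculation gives a barrier of 21.0 kcal/mol at B3LYP-D3(BJ)/def2-SVP in the gas phase, in electronic energy, above the complex of the two partners. Right beside that comes a barrier of 23.7 kcal/mol at ωB97M-V/def2-TZVP//B3LYP-D3(BJ)/def2-SVP in the gas phase, in electronic energy, above the complex of the two partners. The path runs in one stage.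

How far have the two forming bonds come at the transition state, and does that count as early or late? At the transition state the two forming bonds stand, on average, at 35% of their change in bond order; under 40% counts as early and over 60% as late, so it is early; the per cent of the stretch measures something else, the place on the way.

At the transition state the reacting atoms form a ring of five atoms, and the carbonyl group on C2 is s-trans, with its oxygen on the side of its bond to C2 away from the double bond C2-N8.

Looking again at C2-C9 and N1-C7, 74% of the way along the stretch of the path in which the bonds change, the electronic energy at B3LYP-D3(BJ)/def2-SVP in the gas phase lies 4.4 kcal/mol above the complex of the two partners; C2-C9 measures 1.81 Å (bond order 0.82), N1-C7 measures 1.91 Å (0.69).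

The point at 74% of that stretch is not the path's end: its energy stands 24.9 kcal/mol above the minimum at the product end of the path. The step comes with a reaction energy of -20.5 kcal/mol at B3LYP-D3(BJ)/def2-SVP in the gas phase, in electronic energy, between the minima at the two ends of the path. With the geometries unchanged, a better level, ωB97M-V/def2-TZVP, gives this step a reaction energy of -28.9 kcal/mol.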